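What could the forecaster see, and what not? It saw the reactant `[H]/[N:1]=[C:5](\C)[C@H](C)[CH:4]=O` and the product `C[C@@H]1[C:4](=O)[NH:1][C@@H:5]1C`, the list of bonds that change, and the method. It saw no geometry and no energy.

What do the drawn structures say by themselves? In the reactant H4 sits on the aldehyde carbon C4, and N1 is double-bonded to C5. In the product N1 is bonded to C4, the former H4 sits on C5, and a ring of four atoms has closed. So C4-H4 breaks, C5-H4 forms and N1-C4 forms. The reacting atoms N1, C4, H4 and C5 themselves make a ring of four at the transition state.

How did the reasoning go? The forecaster pictured a hydrogen shift between two carbons coupled to the attack of nitrogen on the aldehyde carbon. It reasoned that a tight hydrogen transfer and the assembly of a small ring in one transition state would demand much reorganisation. The forecaster judged that the two methyl groups would give weak help only, and that they could not make up for what the imine gives away. The barrier was therefore expected to lie above that of ordinary additions. The forecaster thought that C4-H4 should be stretched but not broken at the transition state, and that N1-C4 should be partly made. It reasoned that so much nuclear motion should put the transition state in the middle between the two sides.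

What has to be known next is the geometry of the saddle point. The calculation gives C4-H4 at 1.50 Å and C5-H4 at 1.55 Å and N1-C4 at 1.91 Å at the transition state. For scale, the calculation has C4-H4 measuring 1.11 Å in the reactant as the data set optimised it. On the other side it has N1-C4 measuring 1.38 Å in the product as the data set optimised it and C5-H4 measuring 1.10 Å. Is this a true saddle point? It carries a single imaginary frequency of 1251i cm-1.

Lengths alone do not say how much bonding is present, and a measure is needed: bond orders are Wiberg bond orders in the IAO basis and charges are IAO charges, at B3LYP-D3(BJ)/def2-SVP on the data set's geometries. On how far each bond has come: C4-H4 has made 59% of its change in bond order at the transition state, C5-H4 has made 38% of its change in bond order, and N1-C4 has made 40% of its change in bond order. The overall figure is this: on average the three forming and breaking bonds stand at 46% of their change in bond order. The imine bond shows a C5-N1 bond order of 1.31. What does the moving hydrogen carry? The calculation puts 0.10 e on H4 in the reactant as the data set optimised it and -0.06 e on H4 at the transition state.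

How high is the saddle point? A convention comes in front of any energy: barriers are counted from the reactant as the data set optimised it; unless something else is named they are given in electronic energy, in the gas phase, at B97-D3/def2-mSVP. The data set of Grambow, Pattanaik and Green gives the geometries and the energies at B97-D3/def2-mSVP; ours, on these geometries, are the bond orders, the charges and any energy named at B3LYP-D3(BJ)/def2-SVP; for the saddle point the set checked that the motion of the imaginary mode fits the bonds that change, and it reports no path followed down from it. The data set lists this step in the opposite direction: the side told here as the reactant is the one that it lists as the product, and the barrier told here is counted from the data set's own energies of the saddle point and of that side. The calculation gives a barrier of 79.7 kcal/mol in electronic energy at B97-D3/def2-mSVP in the gas phase (above the reactant as the data set optimised it). Where does the product lie? The ring closure comes with a reaction energy of -11.4 kcal/mol in electronic energy at B97-D3/def2-mSVP in the gas phase (between the two sides as the data set optimised them). The way back meets a 91.1 kcal/mol reverse barrier in electronic energy at B97-D3/def2-mSVP in the gas phase (above the product as the data set optimised it).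

Now the verdicts, item by item. On the breaking bond: the blind forecast of 1.40 Å for C4-H4 at the transition state was 0.10 Å too short, which counts as a hit. On the new bond to nitrogen: the forecast of 1.95 Å for N1-C4 was 0.04 Å too long, which counts as a hit. On the position of the saddle point: the blind forecast that the transition state would be central holds: the saddle point is central. On the height: the blind forecast of 48.0 kcal/mol for the barrier in electronic energy at B97-D3/def2-mSVP in the gas phase (above the reactant as the data set optimised it) was 31.7 kcal/mol too low.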